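Here is your reaction, class: `c1[n:6]cnc2c1ncn2[C@H]1C[C@H](O)[C@@](CO)(O1)C#C.[Br:9][CH2:2]c1ccc(cc1)F>>c1([CH2:2][n+:6]2cc3c(n([C@@H]4O[C@](C#C)(CO)[C@@H](O)C4)cn3)nc2)ccc(F)cc1.[Br-:9]`. Two bonds matter in it: N6-C2 forms and C2-Br9 breaks. What does that do to the atoms? N6 is a ring nitrogen of the substrate, and in the product it carries the fluorobenzyl group and a formal positive charge, while Br9 stands alone as bromide. The drawing shows an SN2 attack on an alkyl halide by a pyridine-type nitrogen.

Now the open questions. How high does the barrier lie? Is there one number for it, or several? Which kind of energy do you quote, and from where do you count?

Before any number, fix this: barriers count from the isolated molecules, as gas-phase electronic energy, except where stated. Both geometries and energies were computed with OrbMol v2, a neural network potential. How high does the saddle point stand, then? You read a barrier of 24.9 kcal/mol, in electronic energy, above the isolated molecules. The path began from a single initial conformer.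

Low modes are treated after Grimme, which means that each vibration's entropy lies between that of a harmonic oscillator and that of a free rotor, the softer the vibration the closer to the rotor, while zero-point energy and enthalpy stay harmonic. What happens to our barrier? Free energy (298 K, 1 atm, low modes after Grimme) instead of electronic energy raises the barrier from the separate molecules by 14.4 kcal/mol. The figure to quote is then a barrier of 39.3 kcal/mol, in free energy, above the isolated molecules.

Now, from where do you count? You have two partners here, and that gives you two zeros to choose from. Take the other one, and you read a barrier of 29.9 kcal/mol, in electronic energy, above the complex of the two partners. Counting from the complex of the two partners instead of the isolated molecules puts 5.0 kcal/mol on the electronic barrier. The same zero in free energy gives you a barrier of 31.7 kcal/mol, in free energy, above the two partners' complex. The potential approximates ωB97M-V in def2-TZVPD.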